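`CS[C:2]([O:9][CH2:3][C:5](c1ccco1)=[CH2:6])=[S:1]`

The ring in which the bonds change has six atoms, S1, C2, O9, C3, C5 and C6, in the reaction `CS[C:2]([O:9][CH2:3][C:5](c1ccco1)=[CH2:6])=[S:1]>>CS[C:2](=[O:9])[S:1][CH2:6][C:5](c1ccco1)=[CH2:3]`. At the saddle point these six atoms lie in a boat. In the starting molecule they form an open chain, and the product is an isomer of that molecule. C2 is the thiocarbonyl carbon: it carries S1 by a double bond, O9 by a single bond, and a second sulfur that bears a methyl group. O9 is joined to the methylene carbon C3. C3 is joined to C5, which carries a furan ring through the ring carbon next to the furan oxygen. C5 is double-bonded to the terminal methylene carbon C6. In the step as drawn, S1-C6 forms and O9-C3 breaks. C2-O9 rises to a double bond, which makes C2 a carbonyl carbon, and S1-C2 drops to a single bond. C3-C5 rises to a double bond and C5-C6 drops to a single bond. C3 is now the terminal methylene carbon, and C6 is a methylene carbon bonded to S1.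

A card (a summary in numbers, counted over reactions of one class) of this reaction's class rests on 31 reactions that we have computed ourselves; each is, as drawn, a [3,3] rearrangement of an O-allylic thiono compound to the S-allylic thiolo compound, drawn as one step; all of them start from an O-allylic S-methyl xanthate, N,N-dimethylthionocarbamate, O-methyl thionocarbonate or thionoacetate whose allyl part bears one group, an aromatic ring, on the middle carbon, an O-allyl S-aryl xanthate, or an O-allyl thionoester with an aromatic ring on the thiocarbonyl carbon; where a reaction has more than one path, the card counts the one that passes through a boat-shaped saddle point. Energies are electronic energies at ωB97M-V/def2-TZVP//B3LYP-D3(BJ)/def2-SVP in the gas phase; a barrier counts from the minimum at the reactant end of the path. The card's median barrier is 29.6 kcal/mol, and eight of ten of its barriers lie between 27.4 kcal/mol and 32.3 kcal/mol. For a member left out, the estimate by the others' median lies 1.4 kcal/mol from its calculated barrier on the mean; it comes within two kcal/mol for 61% of the members. Without this reaction in the count the card's median, its estimate, is 29.6 kcal/mol. 29.4 kcal/mol is the barrier from this reaction's own calculation. This reaction's barrier falls inside the span of eight of ten of the card's barriers. The estimate missed by 0.2 kcal/mol, too high; that is smaller than the card's mean error of 1.4 kcal/mol. At the saddle point, for S1-C6 eight of ten of the card's reactions have 2.49 Å to 2.61 Å, the card estimates 2.54 Å, and the calculation gives 2.55 Å; for O9-C3 eight of ten of the card's reactions have 1.84 Å to 1.91 Å, the card estimates 1.89 Å, and the calculation gives 1.88 Å.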